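`COC(=O)[C:1](=[CH2:4])[CH2:5][S:8][C:2]#[N:3]>>COC(=O)[C:1]([CH2:4][N:3]=[C:2]=[S:8])=[CH2:5]`

`O=C[C:1](=[CH2:4])[CH2:5][S:8][C:2]#[N:3]>>O=C[C:1]([CH2:4][N:3]=[C:2]=[S:8])=[CH2:5]`

The two reactions shown share their class: either one, taken from left to right as drawn, is a [3,3]-sigmatropic rearrangement of an allylic cyanate or thiocyanate to an isocyanate or isothiocyanate.

One group is changed between the two: the methoxycarbonyl member has a methoxycarbonyl group on C1, the formyl member a formyl group on C1, and the labels mean the same atoms in both. On the left-hand side each member is an allylic thiocyanate. C1 carries a terminal methylene carbon, C4, through a double bond and a second methylene carbon, C5, through a single bond. C5 holds S8, and S8 holds the cyano group, C2 triple-bonded to N3. On the right-hand side each member is an allylic isothiocyanate. C4 holds N3, the atoms N3, C2 and S8 form a chain with a double bond on either side of C2, and C5 is the terminal methylene carbon. For both members, N3-C4 forms and S8-C5 breaks. C5-C1 rises to a double bond, C1-C4 drops to a single bond, C2-S8 rises to a double bond, and N3-C2 drops to a double bond. The changed group stands on C1 on both sides: on an atom whose bonds change, and bonded directly to neither N3 nor S8.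

Which member has the lower, that is the more negative, reaction energy is said only for differences above 1.0 kcal/mol; structures are not part of the comparison: reactants and products are those optimised at B3LYP-D3(BJ)/def2-SVP for both levels; gas phase and electronic energy are common to the four reaction energies; right-hand side less left-hand side, taken between the reactant and the product, each at its lowest located minimum: that is either member's reaction energy.

Taken at B3LYP/def2-SVP, the reaction energy is -12.0 kcal/mol in the methoxycarbonyl member's case and -11.7 kcal/mol in the formyl member's; neither is named as the lower, since 0.3 kcal/mol is too close to call.

The methoxycarbonyl member has a reaction energy of -11.4 kcal/mol at B3LYP-D3(BJ)/def2-SVP, the formyl member one of -10.1 kcal/mol, so that the methoxycarbonyl member lies 1.3 kcal/mol lower.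

The difference, the formyl member's reaction energy less the methoxycarbonyl member's, is what a formal exchange would cost or give: the formyl member's reaction forwards together with the methoxycarbonyl member's backwards.

Putting B3LYP-D3(BJ)/def2-SVP in place of B3LYP/def2-SVP shifts the methoxycarbonyl member's reaction energy by +0.6 kcal/mol and the formyl member's by +1.6 kcal/mol; the difference reads +0.3 kcal/mol at B3LYP/def2-SVP and +1.3 kcal/mol at B3LYP-D3(BJ)/def2-SVP and so changes by 1.0 kcal/mol.

For this class the count runs over 206 pairs, which draw on 148 reactions: a pair's difference changes by a median of 0.7 kcal/mol, against 1.0 kcal/mol for a reaction energy alone, both as sizes; in eight pairs out of ten the change is 1.4 kcal/mol or less; a lower member is named at B3LYP/def2-SVP in 144 pairs; at B3LYP-D3(BJ)/def2-SVP that member stays lower in 125, gives way in none, and the call is too close in 19; this pair is one of the pairs counted for the class.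

Looking ahead to the next pair of this class, carry the difference at B3LYP/def2-SVP over unchanged; eight times out of ten the difference at B3LYP-D3(BJ)/def2-SVP lies within 1.4 kcal/mol of that; of the 144 ranked pairs the ranking survives in 125; a difference changes by 0.7 kcal/mol in the median, a reaction energy on its own shifts by 1.0 kcal/mol: more, though not twice as much; the accuracy of either level is not what these counts test.

This pair: a change of 1.0 kcal/mol in the difference, within the 1.4 kcal/mol that covers eight pairs in ten; the call is too close at B3LYP/def2-SVP; at B3LYP-D3(BJ)/def2-SVP the lower reaction energy belongs to the methoxycarbonyl member.

How often such an estimate holds was counted on some computed cases of the class; for further cases it may hold less often.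

The reaction energies are better taken from ωB97M-V/def2-TZVP, which on the same geometries gives -3.0 kcal/mol for the methoxycarbonyl member and -1.9 kcal/mol for the formyl member.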